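For this step, `CN1[CH2:6][C:2](c2ccccc2Cl)=[C:5](C)[CH2:8]1>>Cn1[cH:6][c:2](-c2ccccc2Cl)[c:5](C)[cH:8]1.[H][H]`, how far apart do the barriers from two kinds of calculation lie, where does the step stand among its class, and what do I allow for on a next step?

Let us begin with the bonds: H6-H8 has to be made, and H6-C6 and C8-H8 have to be broken. As drawn, from left to right, this step is a loss of dihydrogen from a five-membered ring (a 1,4-elimination across the ring).

Now look at the reactant. Its ring runs from the nitrogen through C6, C2, C5 and C8 and back to the nitrogen, and the nitrogen carries a methyl group. C6 and C8 are methylene carbons, each bonded to the ring nitrogen: H6 is one of the pair on C6, and H8 is one of the pair on C8. Between them lie C2 and C5, joined by the ring's double bond. C2 carries a phenyl ring with a chlorine ortho to the point of attachment, and C5 carries a methyl group. Besides dihydrogen, the step gives a pyrrole. In it, C6-C2 rises to a double bond, C5-C8 rises to a double bond, and C2-C5 drops to a single bond, while C6 and C8 each bear one hydrogen.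

Geometries from B3LYP-D3(BJ)/def2-SVP; on them electronic energies in the gas phase, barriers from the reactant at its lowest located minimum. 49.1 kcal/mol at M06-2X/def2-TZVP, 48.8 kcal/mol at ωB97M-V/def2-TZVP: this step's barrier moves by -0.3 kcal/mol between the two. The median move among 266 steps of its class computed alike is -1.1 kcal/mol; eight of ten moves range from -1.7 kcal/mol to -0.9 kcal/mol: this step lies over the upper end of that span. The class's median added to the barrier at M06-2X/def2-TZVP estimates the barrier at ωB97M-V/def2-TZVP for a next step computed alike, 0.6 kcal/mol being the allowance: in eight of ten cases or more a counted step stayed within the allowance. By themselves this step's two barriers differ by 0.3 kcal/mol; the sum with the median, 48.0 kcal/mol, is 0.8 kcal/mol off, outside the allowance; here the barrier at M06-2X/def2-TZVP taken as it is lies nearer than the sum. This step belongs to the 266 steps counted.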